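The drawn reaction, `CC(=O)[N-:2][N+:3](C)=[CH2:9].C[C:5]#[C:1]C=O>>CC(=O)[N:2]1[N:3](C)[CH2:9][C:1](C=O)=[C:5]1C`, places an acetyl group on N2 and a methyl group on N3 of one reactant, and a formyl group on C1 and a methyl group on C5 of the other.

The step drawn here, read from left to right, is a 1,3-dipolar cycloaddition of an azomethine imine to an alkyne.

In `[CH2:9]=[N+:3](C)[N-:2]C(C)=O`, the chain of reacting atoms runs from N2 through N3 to C9: N2 carries the formal negative charge, N3 carries the formal positive charge, and C9 is a methylene carbon double-bonded to N3. The other reactant, `C[C:5]#[C:1]C=O`, is an aldehyde with a triple bond between C1 and C5. Two bonds form, C9-C1 and N2-C5, which joins each end of the chain to one alkyne carbon. C9-N3 drops to a single bond, and C1-C5 is drawn as a double bond in the product, `CC(=O)[N:2]1[C:5](C)=[C:1](C=O)[CH2:9][N:3]1C`. That product is a five-membered ring of N2, N3, C9, C1 and C5, in which the two nitrogens are bonded to each other, and it carries no formal charge.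

The barriers told here are electronic energies, all at B3LYP-D3(BJ)/def2-SVP; the zero of every barrier is the separated molecules; the geometries are those optimised in the gas phase, and a solvent model enters by single-point energies on them. For this step a barrier of 4.0 kcal/mol in the gas phase stands beside one of 5.9 kcal/mol in a conductor-like polarizable continuum model of toluene, and the shift is +1.9 kcal/mol. In the class as counted, 187 steps, eight of ten shifts lie from +1.0 kcal/mol to +3.0 kcal/mol, around a median of +1.7 kcal/mol; this step is one of the counted; it lies within that span. As for a further step of this class, the barrier in the conductor-like model of toluene is estimated as the one in the gas phase plus 1.7 kcal/mol; that estimate has a margin of 1.3 kcal/mol, the farthest that the span runs from its median; such a margin leaves the continuum model's own error aside; the margin of this class is larger than half of its median shift (1.3 kcal/mol against 1.7 kcal/mol): in eight of ten counted steps the barrier shifts the same way, by +1.0 kcal/mol at one end and +3.0 kcal/mol at the other. This step's barrier by the rule is 4.0 kcal/mol plus 1.7 kcal/mol, which is 5.7 kcal/mol; the barrier computed in the conductor-like model of toluene is 5.9 kcal/mol, and that leaves 0.2 kcal/mol, inside the margin; with nothing added the gap would be 1.9 kcal/mol.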